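In `C[C@@H:1]1[CH:4]=[C:3](c2ncco2)[CH2:6][N:2]=[N:8]1>>C/[CH:1]=[CH:4]\[C:3](c1ncco1)=[CH2:6].[N:2]#[N:8]`, a methyl group and one hydrogen sit on C1, an oxazole ring sits on C3 through the oxazole carbon that lies between its nitrogen and its oxygen, and C6 is a methylene carbon beside N2. The step drawn here, read from left to right, is a retro-Diels-Alder loss of dinitrogen from a 3,6-dihydropyridazine to a diene.

What does the reactant look like? Its ring has six members, four of carbon and two of nitrogen. N2 and N8 are joined by a double bond, and C4 and C3 are joined by another. C4 bears one hydrogen and links C3 to C1. C1 is a stereocentre, drawn with one configuration.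

What holds the nitrogen pair in the ring? N8 is bonded to C1 and N2 is bonded to C6, each by a single bond as drawn. C1-N8 breaks and C6-N2 breaks, so the ring opens at two places and the pair is released. N2-N8 rises to a triple bond, and this pair leaves as dinitrogen, the second product.

What is new in the carbon product? C1-C4 rises to a double bond, C3-C6 rises to a double bond, and C4-C3 drops to a single bond. C6 is now a terminal methylene end, C3 carries the oxazole ring on a double bond, and the stereocentre at C1 is gone. As drawn, the methyl group and C3 stand on the same side of the new double bond between C1 and C4. The oxazole ring appears unchanged on both sides of the reaction.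

Electronic energies in the gas phase, barriers from the reactant at its lowest located minimum; both levels on geometries from B3LYP-D3(BJ)/def2-SVP. -1.4 kcal/mol: by so much this step's barrier moves from B3LYP-D3(BJ)/def2-SVP, 14.3 kcal/mol, to B3LYP-D3(BJ)/def2-TZVP, 12.9 kcal/mol. For that change the class's median is -1.7 kcal/mol over 326 steps computed alike; eight of ten lie between -2.0 kcal/mol and -1.2 kcal/mol; this step lies inside that span. For a next step of this class computed alike: add the class's median to the barrier at B3LYP-D3(BJ)/def2-SVP and allow for 0.5 kcal/mol: so near the sum came to the barrier at B3LYP-D3(BJ)/def2-TZVP in eight of ten or more of these steps. For this step the sum is 12.6 kcal/mol and the barrier at B3LYP-D3(BJ)/def2-TZVP 12.9 kcal/mol: 0.3 kcal/mol apart, within the allowance.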